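What can be read off the drawings before any energy is asked for? The diene `[CH2:1]=[CH:5][C:9](=[CH2:6])Br` carries bromine on its inner carbon C9, which is bonded to C5 and to the methylene end C6; C1 is the other methylene end. The alkene `CO/[CH:3]=[CH:8]/C=O` has a methoxy group on C3 and an aldehyde group on C8, on opposite sides of the double bond. The product `CO[C@H:3]1[CH2:1][CH:5]=[C:9](Br)[CH2:6][C@@H:8]1C=O` is a six-membered ring. C1-C3 forms and C6-C8 forms. C1-C5, C9-C6 and C3-C8 each drop to a single bond, and C5-C9 rises to a double bond. At the saddle point the reacting atoms make a ring of six atoms, in the exo shape.

How high should the climb be? The forecaster reasoned that the aldehyde group would pull the barrier down. It reasoned that the methoxy group would feed electron density back into the alkene and blunt that help. The bromine was expected to do nothing much for the diene, and the forecaster thought that the given orientation and the exo approach would each cost something. For the reaction energy the forecaster argued that trading two pi bonds for two sigma bonds should release much energy, and it thought that the conjugation given up in the alkene would trim the release.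

A number means nothing until its convention is fixed: what follows is electronic energy at ωB97M-V/def2-TZVP on geometries from B3LYP-D3(BJ)/def2-SVP in the gas phase wherever nothing else is named, with each barrier counted from the separated molecules. For this saddle point the calculation finds a 23.8 kcal/mol barrier in electronic energy above the separated molecules at ωB97M-V/def2-TZVP//B3LYP-D3(BJ)/def2-SVP in the gas phase. The blind forecast of 23.0 kcal/mol for the barrier in electronic energy above the separated molecules at ωB97M-V/def2-TZVP//B3LYP-D3(BJ)/def2-SVP in the gas phase lies 0.8 kcal/mol under the calculated value and counts as a hit. On the energy of the ring against its two parts, the blind forecast of -35.0 kcal/mol for the reaction energy in electronic energy between the separate, relaxed molecules of the two sides at ωB97M-V/def2-TZVP//B3LYP-D3(BJ)/def2-SVP in the gas phase lies 4.0 kcal/mol over the calculated value.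

Is that climb the only correct barrier? Zero-point energy is the vibrational energy that a molecule keeps even in its lowest state. With it counted, going from electronic energy to electronic energy with zero-point energy at B3LYP-D3(BJ)/def2-SVP in the gas phase raises the barrier, counted from the separated molecules, by 1.5 kcal/mol. What does the step to enthalpy do? Here going from electronic energy to enthalpy at B3LYP-D3(BJ)/def2-SVP in the gas phase moves the barrier, counted from the separated molecules, by 0.8 kcal/mol, which counts as about the same. Next comes free energy, where the same saddle point shows a 38.8 kcal/mol barrier in free energy (harmonic, 1 atm) above the separated molecules at ωB97M-V/def2-TZVP//B3LYP-D3(BJ)/def2-SVP in the gas phase. Which treatment of the low modes was used has to be known too; the other one yields a 39.3 kcal/mol barrier in free energy (low modes after Grimme, 1 atm) above the separated molecules at ωB97M-V/def2-TZVP//B3LYP-D3(BJ)/def2-SVP in the gas phase. The standard state remains to be asked about, and with the harmonic treatment the answer is a 36.9 kcal/mol barrier in free energy (harmonic, 1 M) above the separated molecules at ωB97M-V/def2-TZVP//B3LYP-D3(BJ)/def2-SVP in the gas phase.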